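`CO[B:3](OC)[CH2:8][C:1]#[CH:9].C[CH:7]=[O:6]`

The ring of atoms in which the bonds change has six members, B3, C8, C1, C9, C7 and O6, and the step is `CO[B:3](OC)[CH2:8][C:1]#[CH:9].C[CH:7]=[O:6]>>CO[B:3](OC)[O:6][C@@H:7](C)[CH:9]=[C:1]=[CH2:8]`. As drawn, from left to right, this step is a propargylboration of an aldehyde, in which the far end of the triple bond takes the carbonyl carbon over a ring of six. Two molecules stand on the left. The first, `[CH:9]#[C:1][CH2:8][B:3](OC)OC`, is a boronic ester: boron B3 carries two methoxy groups and a propargyl group, which is bound through its methylene carbon C8, and the triple bond runs from C1 to the terminal carbon C9. The second, `C[CH:7]=[O:6]`, is acetaldehyde, with carbonyl carbon C7 and carbonyl oxygen O6. One molecule stands on the right: `[CH2:8]=[C:1]=[CH:9][C@H:7](C)[O:6][B:3](OC)OC`, a borate ester of an allenyl alcohol. The new bonds are C9-C7, between the alkyne end and the carbonyl carbon, and B3-O6, between boron and the carbonyl oxygen. The bond that is lost is C8-B3. C1-C8 rises to a double bond, and O6-C7 drops to a single bond. C9-C1, drawn triple on the left, is drawn double on the right. C8, a methylene carbon on the left, is the end carbon of the allene on the right. B3 has three oxygens and no carbon on the product side. C7 bears a methyl group and one hydrogen, and the product is drawn with a defined configuration at this carbon. C9 bears one hydrogen. The class is one in which two molecules become one; geometries, harmonic frequencies and energies are all computed at B3LYP-D3(BJ)/def2-SVP in the gas phase; each reaction energy is the difference between the separate, relaxed molecules of the two sides: what the product side has, less what the reactant side has. This step's reaction energy: -47.6 kcal/mol in electronic energy, -44.0 kcal/mol with zero-point energy; the correction is +3.6 kcal/mol. Joining two molecules into one turns part of their free motion into vibrations; each vibration holds zero-point energy even at absolute zero, and the product side carries more of that energy. Leaving the class aside and counting all 22,029 computed steps in which two molecules become one, none larger than 28 non-hydrogen atoms, the corrections centre on a median of +4.5 kcal/mol, with four in five between +3.4 kcal/mol and +5.6 kcal/mol; for a step whose class is not counted, that gives: electronic reaction energy plus 4.5 kcal/mol, margin 1.1 kcal/mol. That count is mostly of cycloadditions, though, and a whole class of any kind can lie outside its margin. The 34 steps counted for this class have their median correction at +3.6 kcal/mol, and four in five of the corrections lie between +3.1 kcal/mol and +4.2 kcal/mol; this step's own correction lies inside that range. For a further step of the class: add 3.6 kcal/mol to its electronic reaction energy to obtain the one with zero-point energy; margin 0.6 kcal/mol (how far that range reaches from its median); the two margins come from how far the corrections scatter; the error of the level itself is in neither. For this step the count of molecules alone leads to -43.1 kcal/mol, the calculation to -44.0 kcal/mol: a gap of 0.9 kcal/mol, inside the count's margin of 1.1 kcal/mol. The class's rule on this step: -47.6 kcal/mol plus 3.6 kcal/mol gives -44.0 kcal/mol, which is the computed value to the tenth; here the class's rule comes nearer.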